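Start with the groups on and next to the reacting carbons in `CO/[CH:9]=[CH:1]/[CH:7]=[CH:3]/C.N#C[C:5]#[C:6]C#N>>CO[C@@H:9]1[CH:1]=[CH:7][C@H:3](C)[C:5](C#N)=[C:6]1C#N`. As drawn, from left to right, this step is a Diels-Alder reaction with an alkyne as the dienophile. The diene `C/[CH:3]=[CH:7]/[CH:1]=[CH:9]/OC` is a chain whose four reacting carbons run C9, C1, C7, C3, with a double bond between C9 and C1 and another between C7 and C3. One end, C9, carries a methoxy group through its oxygen and one hydrogen; the other end, C3, carries a methyl group and one hydrogen. The inner carbons C1 and C7 carry one hydrogen each and share a single bond. The alkyne `N#C[C:5]#[C:6]C#N` has a triple bond between C5 and C6, and each of these two carbons carries one cyano group. Two bonds form: C3-C5 and C9-C6. C1-C9 drops to a single bond, C3-C7 drops to a single bond, and C7-C1 rises to a double bond. C5-C6 goes from a triple to a double bond. What is new in the product is a ring of six carbons, in which C9 and C3 are the two saturated carbons and stereocentres as drawn. Counted from the separated molecules: electronic energies, gas phase, geometries from B3LYP-D3(BJ)/def2-SVP throughout. 17.2 kcal/mol at B3LYP/def2-SVP, 6.2 kcal/mol at B3LYP-D3(BJ)/def2-SVP: this step's barrier moves by -11.0 kcal/mol between the two. The class's own record, 377 steps computed alike: a median move of -9.7 kcal/mol, eight of ten from -11.3 kcal/mol to -8.0 kcal/mol: this step lies inside that span. Take what B3LYP/def2-SVP gives for the barrier of a next step computed alike, add the class's median, and the result estimates the B3LYP-D3(BJ)/def2-SVP barrier within an allowance of 1.7 kcal/mol: for eight of ten or more of the counted steps the allowance was enough. Taken as it is, this step's barrier at B3LYP/def2-SVP misses the one at B3LYP-D3(BJ)/def2-SVP by 11.0 kcal/mol; with the median added the sum reads 7.5 kcal/mol and misses by 1.3 kcal/mol: within the allowance. This step is itself among the 377 steps counted.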